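`Br[C:5]([CH:7]=[CH2:1])=[CH2:3].O=C[C:2](Br)=[CH2:8]`

Student: When somebody quotes the barrier of this cycloaddition, which number is meant?

Tutor: Start with the bonds. C1-C8 forms and C3-C2 forms; these are the two new bonds between `Br[C:5]([CH:7]=[CH2:1])=[CH2:3]` and `O=C[C:2](Br)=[CH2:8]`. Within the first molecule, C1-C7 drops to a single bond, C5-C3 drops to a single bond, and C7-C5 rises to a double bond. In the second molecule, C8-C2 drops to a single bond. The product `O=C[C@@:2]1(Br)[CH2:3][C:5](Br)=[CH:7][CH2:1][CH2:8]1` holds a ring of six carbon atoms, with one bromine on C5 and the other on C2, next to the aldehyde group. At the transition state the reacting atoms form a ring of six atoms, endo, with the diene s-cis.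

That is one saddle point. How high does it lie, in which kind of energy, and counted from where? A convention has to come before any value: barriers are counted from the separated molecules; unless something else is named they are given in electronic energy, in the gas phase, at ωB97M-V/def2-TZVP//B3LYP-D3(BJ)/def2-SVP.

In that convention the calculation finds a barrier of 16.5 kcal/mol in electronic energy above the separated molecules at ωB97M-V/def2-TZVP//B3LYP-D3(BJ)/def2-SVP in the gas phase. Now walk through the kinds of energy, keeping the same starting point. With the vibrations at rest included, the same saddle point shows a barrier of 18.1 kcal/mol in electronic energy with zero-point energy above the separated molecules at ωB97M-V/def2-TZVP//B3LYP-D3(BJ)/def2-SVP in the gas phase. The thermal step beyond that yields a barrier of 17.6 kcal/mol in enthalpy above the separated molecules at ωB97M-V/def2-TZVP//B3LYP-D3(BJ)/def2-SVP in the gas phase. The free energy comes next, and here the computed value is a barrier of 31.1 kcal/mol in free energy (harmonic, 1 atm) above the separated molecules at ωB97M-V/def2-TZVP//B3LYP-D3(BJ)/def2-SVP in the gas phase. What happens when the low modes are treated differently? The answer is a barrier of 32.0 kcal/mol in free energy (low modes after Grimme, 1 atm) above the separated molecules at ωB97M-V/def2-TZVP//B3LYP-D3(BJ)/def2-SVP in the gas phase.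

Then there is the standard state. For a free energy of dissolved species the standard state is a concentration of one mole per litre, whereas for a gas it is a pressure of one atmosphere. For that concentration the optimised structures yield a barrier of 29.2 kcal/mol in free energy (harmonic, 1 M) above the separated molecules at ωB97M-V/def2-TZVP//B3LYP-D3(BJ)/def2-SVP in the gas phase, and beside it stands a barrier of 30.1 kcal/mol in free energy (low modes after Grimme, 1 M) above the separated molecules at ωB97M-V/def2-TZVP//B3LYP-D3(BJ)/def2-SVP in the gas phase.

The remaining question is the starting point of the count. The two molecules can meet in a complex ahead of the saddle point, and this complex is a zero of its own. Counted from it, the climb comes out as a barrier of 18.7 kcal/mol in electronic energy above the complex of the two partners at ωB97M-V/def2-TZVP//B3LYP-D3(BJ)/def2-SVP in the gas phase. The free energy from that same zero is a barrier of 23.0 kcal/mol in free energy (harmonic, 1 atm) above the complex of the two partners at ωB97M-V/def2-TZVP//B3LYP-D3(BJ)/def2-SVP in the gas phase. How far apart do the two zeros lie at the level of the geometry? There, counted from the complex of the two partners the barrier in electronic energy at B3LYP-D3(BJ)/def2-SVP in the gas phase is 3.7 kcal/mol higher than counted from the separated molecules. The depth of the complex is no sharp number here: in a double-zeta basis close partners borrow each other's basis functions, and that lowers both the complex and the transition state by a few kcal/mol against the separated molecules.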